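`CC(C)(C)[N+:5]([B-:9](F)(F)[CH2:3][CH:8]=[CH2:1])=[CH2:2]>>CC(C)(C)[N:5]([B:9](F)F)[CH2:2][CH2:1][CH:8]=[CH2:3]`

`COC(=O)C[N+:5]([B-:9](F)(F)[CH2:3][CH:8]=[CH2:1])=[CH2:2]>>COC(=O)C[N:5]([B:9](F)F)[CH2:2][CH2:1][CH:8]=[CH2:3]`

The pair shown is made of two reactions of a single class: each time, from left to right as drawn, a transfer of the allyl group from boron to the imine carbon within the adduct of an allylborane with an imine, over a ring of six, giving an aminoborane.

The single change between the two structures is the group on N5: a tert-butyl group in the tert-butyl member, a (methoxycarbonyl)methyl group in the (methoxycarbonyl)methyl member. On the left-hand side of each reaction stands one molecule in which N5 is formally positive and double-bonded to the methylene carbon C2, while B9 is formally negative and bound to N5, to two fluorines and to C3 of an allyl chain whose double bond lies between C8 and C1. On the right-hand side stands one molecule in which N5 and B9 carry no formal charge, and a chain runs from N5 through C2 and C1 to C8, with C3 at its end. In both members the new bond is C1-C2, and C3-B9 is lost. N5-C2 drops to a single bond, C1-C8 drops to a single bond, and C8-C3 rises to a double bond. The varied group stands on N5 on both sides: on an atom whose bonds change, and next to C2 and B9. In the tert-butyl member a quaternary carbon is the atom bound to N5; in the (methoxycarbonyl)methyl member a methylene carbon is bound to N5 and carries the ester group, one atom away from N5.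

The four numbers rest on the structures optimised in the gas phase; right-hand side less left-hand side, taken between the reactant and the product, each at its lowest located minimum: that is either member's reaction energy; only the medium changes; the reaction energies stay electronic and at B3LYP-D3(BJ)/def2-SVP; reaction energies are ranked with their signs, the more negative being the lower, and not ranked at 1.0 kcal/mol or less apart.

Taken in the gas phase, the reaction energy is -21.7 kcal/mol in the tert-butyl member's case and -26.1 kcal/mol in the (methoxycarbonyl)methyl member's; the difference comes to 4.4 kcal/mol, and the lower value belongs to the (methoxycarbonyl)methyl member.

In a conductor-like polarizable continuum model of acetonitrile the tert-butyl member shows a reaction energy of -16.1 kcal/mol, the (methoxycarbonyl)methyl member one of -23.3 kcal/mol; the two differ by 7.2 kcal/mol, with the (methoxycarbonyl)methyl member the lower.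

The difference, the (methoxycarbonyl)methyl member's reaction energy less the tert-butyl member's, is itself a reaction energy: that of a formal exchange, the (methoxycarbonyl)methyl member's reaction run forwards and the tert-butyl member's run backwards.

Putting the conductor-like model of acetonitrile in place of the gas phase shifts the tert-butyl member's reaction energy by +5.6 kcal/mol and the (methoxycarbonyl)methyl member's by +2.8 kcal/mol; with its sign, the difference is -4.4 kcal/mol before and -7.2 kcal/mol after the change, 2.8 kcal/mol apart.

The count for this class covers 182 pairs built from 134 reactions: a reaction energy shifts by 5.5 kcal/mol in the median, a difference by 0.6 kcal/mol (sizes only); eight in ten differences change by 1.2 kcal/mol at most; for the 102 pairs that can be ranked in the gas phase, the ranking in the conductor-like model of acetonitrile is the same in 86, reversed in none and too close to call in 16; this pair was itself counted for the class.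

For a pair of the class that was not counted, no correction is applied: the difference in the gas phase is taken over in the conductor-like model of acetonitrile, and eight times out of ten that misses by 1.2 kcal/mol or less; in 86 of the 102 ranked pairs the lower member stays the same; a difference changes by 0.6 kcal/mol in the median, a reaction energy on its own shifts by 5.5 kcal/mol: at least twice as much; the accuracy of the continuum model is not what these counts test.

Held against that rule, this pair's difference changes by 2.8 kcal/mol, outside the rule's 1.2 kcal/mol; in the gas phase as in the conductor-like model of acetonitrile, the lower reaction energy belongs to the (methoxycarbonyl)methyl member.

How often such an estimate holds was counted on some computed cases of the class; for further cases it may hold less often.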